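Each reacting atom in `COC(=O)[N:2]=[N+:9]=[N-:6].COC(OC)/[CH:3]=[CH:4]\C>>COC(=O)[N:2]1[N:9]=[N:6][C@@H:4](C)[C@H:3]1C(OC)OC` can be placed by its neighbours. N2 carries the ester group, N9 is the middle nitrogen of the azide, and N6 is its terminal nitrogen, bonded to no other group. On the alkene, drawn cis, C3 bears the acetal carbon with its two methoxy groups, and C4 bears a methyl group.

As drawn, from left to right, this step is a 1,3-dipolar cycloaddition of an azide to an alkene.

The N2-C3 and N6-C4 bonds form, while N2-N9 and C3-C4 each drop to a single bond. Three nitrogens and two carbons make up the five-membered ring of the product.

From the structures one would expect the ester group on N2 to make the azide more reactive toward the alkene. The forecaster thought that the methyl and acetal carbons would activate the alkene only a little. It judged the pair moderately activated and expected a barrier of the height usual for such a pair. The forecaster reasoned that two strong sigma bonds would replace two weaker pi bonds, so the step should clearly release energy. It thought that the new ring and the cis substituents would take back part of that gain.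

How high is the climb? For what follows, energies are given in electronic energy at ωB97M-V/def2-TZVP//B3LYP-D3(BJ)/def2-SVP in the gas phase and a barrier is counted from the separated molecules, unless something else is named. The calculation finds a barrier of 18.8 kcal/mol above the separated molecules, in electronic energy at ωB97M-V/def2-TZVP//B3LYP-D3(BJ)/def2-SVP in the gas phase. On this height, the blind forecast of 21.0 kcal/mol for the barrier in electronic energy above the separated molecules at ωB97M-V/def2-TZVP//B3LYP-D3(BJ)/def2-SVP in the gas phase came out 2.2 kcal/mol too high.

From where should the climb be counted? The two partners also form a complex at the reactant end of the path, and that minimum is a second starting point. Counted from this complex, the same saddle point has a barrier of 25.1 kcal/mol above the complex of the two partners, in electronic energy at ωB97M-V/def2-TZVP//B3LYP-D3(BJ)/def2-SVP in the gas phase. The distance between the two zeros can be stated directly. Counted from the complex of the two partners the barrier in electronic energy at B3LYP-D3(BJ)/def2-SVP in the gas phase is 9.7 kcal/mol higher than counted from the separated molecules. One caution: in a basis of this size each partner borrows the other's basis functions once the two are close, which lowers the complex and the transition state by a few kcal/mol against the separated molecules (basis-set superposition).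

What happens when the structures stay fixed and the method alone changes? Level after level on the same structures (the saddle point and the minima on both sides, from B3LYP-D3(BJ)/def2-SVP), the barrier in electronic energy above the separated molecules in the gas phase reads 11.0 kcal/mol at B3LYP-D3(BJ)/def2-SVP, 9.5 kcal/mol at B3LYP-D3(BJ)/6-31G(d), 15.0 kcal/mol at M06-2X/6-31G(d), 16.0 kcal/mol at ωB97X-D/def2-SVP and 18.8 kcal/mol at ωB97M-V/def2-TZVP. Each of the other levels can also be set against the level of the geometry. Going from B3LYP-D3(BJ)/def2-SVP to B3LYP-D3(BJ)/6-31G(d)//B3LYP-D3(BJ)/def2-SVP, in electronic energy in the gas phase, lowers the barrier, counted from the separated molecules, by 1.5 kcal/mol. Going from B3LYP-D3(BJ)/def2-SVP to M06-2X/6-31G(d)//B3LYP-D3(BJ)/def2-SVP, in electronic energy in the gas phase, raises the barrier, counted from the separated molecules, by 4.0 kcal/mol. Going from B3LYP-D3(BJ)/def2-SVP to ωB97X-D/def2-SVP//B3LYP-D3(BJ)/def2-SVP, in electronic energy in the gas phase, raises the barrier, counted from the separated molecules, by 5.0 kcal/mol.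

Continuum solvent models come last among the variations. Going from the gas phase to a conductor-like polarizable continuum model of acetonitrile at B3LYP-D3(BJ)/def2-SVP, in electronic energy, raises the barrier, counted from the separated molecules, by 1.6 kcal/mol. Going from the gas phase to the SMD (solvation model based on density) continuum model of acetonitrile at B3LYP-D3(BJ)/def2-SVP, in electronic energy, moves the barrier, counted from the separated molecules, by 0.2 kcal/mol: the two values count as about the same. A second solvent receives the same pair of models. Going from the gas phase to a conductor-like polarizable continuum model of toluene at B3LYP-D3(BJ)/def2-SVP, in electronic energy, moves the barrier, counted from the separated molecules, by 1.0 kcal/mol: the two values count as about the same. Going from the gas phase to the SMD (solvation model based on density) continuum model of toluene at B3LYP-D3(BJ)/def2-SVP, in electronic energy, moves the barrier, counted from the separated molecules, by 0.2 kcal/mol: the two values count as about the same.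

Where does the step lead? The path ends with a reaction energy of -23.9 kcal/mol between the minima at the two ends of the path, in electronic energy at ωB97M-V/def2-TZVP//B3LYP-D3(BJ)/def2-SVP in the gas phase. The same two minima give a reaction energy of -18.5 kcal/mol between the minima at the two ends of the path, in electronic energy at B3LYP-D3(BJ)/def2-SVP in the gas phase. The step also has a reaction energy of -35.1 kcal/mol between the separate, relaxed molecules of the two sides, in electronic energy at ωB97M-V/def2-TZVP//B3LYP-D3(BJ)/def2-SVP in the gas phase. The blind forecast of -28.0 kcal/mol for the reaction energy in electronic energy between the separate, relaxed molecules of the two sides at ωB97M-V/def2-TZVP//B3LYP-D3(BJ)/def2-SVP in the gas phase came out 7.1 kcal/mol too high.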